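For the step `NN1CN(N)[N@@H+:4]2[CH-:8][C@H:5]12>>NN1CN(N)[NH:4][CH:8]=[CH:5]1`, what is the barrier, where does it stand among steps of its class, and what is to be allowed for on a next such step? The bond N4-C5 has to break, C5-C8 rises to a double bond, and no bond has to be made. In this step, as in every member of its class, a carbon-nitrogen bond breaks and a carbon-carbon single bond becomes a double bond; the members are steps that start from one molecule, all from a public data set and recomputed here. The class takes in which changing bonds share an atom and leaves out all else in a structure; in size the members go up to 10 non-hydrogen atoms.

The reactant is an overall neutral bicycle in which a three-membered ring of N4, C5 and C8 shares the bond N4-C5 with a five-membered ring. From N4, the five-membered ring runs through a nitrogen carrying an amino group, then a methylene carbon, then a second nitrogen carrying an amino group, and back to C5. N4 bears one hydrogen and a formal positive charge. C8 bears one hydrogen and a formal negative charge, and its neighbours in the ring are N4 and C5. C5 bears one hydrogen and is bonded to N4, to C8 and to the second amino-bearing nitrogen. The product, `NN1[CH:5]=[CH:8][NH:4]N(N)C1`, is an uncharged six-membered ring with a new double bond between C5 and C8, each of which now bears one hydrogen as an end of that double bond, while N4 is a neutral nitrogen bearing one hydrogen.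

Electronic energies in the gas phase, barriers from the minimum at the reactant end of the path; both levels on geometries from B3LYP-D3(BJ)/def2-SVP. At M06-2X/def2-TZVP this step's barrier is 8.3 kcal/mol, at ωB97M-V/def2-TZVP 7.3 kcal/mol: a move by -1.0 kcal/mol. Eight of ten of the 87 steps of its class computed alike show a move between -1.5 kcal/mol and -0.3 kcal/mol, with a median of -0.9 kcal/mol: this step lies inside that span. For a next step of this class computed alike, add the class's median to its barrier at M06-2X/def2-TZVP and allow 0.6 kcal/mol either way for the barrier at ωB97M-V/def2-TZVP: in the class itself that held for eight of ten or more of the steps. Left as it stands, this step's 8.3 kcal/mol at M06-2X/def2-TZVP lies 1.0 kcal/mol from its barrier at ωB97M-V/def2-TZVP; adding the median gives 7.4 kcal/mol and leaves 0.1 kcal/mol: within the allowance. This step belongs to the 87 steps counted.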